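`COC(=O)[C:7]1=[C:4](F)[N:9](C)[C:1](=[O:8])[C:3]1=[O:2]>>COC(=O)[C:7](/[C:4](F)=[N:9]/C)=[C:3]=[O:2].[C-:1]#[O+:8]`

`COC(=O)[C:7]1=[C:4](Cl)[N:9](C)[C:1](=[O:8])[C:3]1=[O:2]>>COC(=O)[C:7](/[C:4](Cl)=[N:9]/C)=[C:3]=[O:2].[C-:1]#[O+:8]`

One class holds both reactions shown: taken from left to right as drawn, either one is a loss of carbon monoxide from a pyrrole-2,3-dione to an imidoylketene.

The two structures differ in one group, the halogen on C4: fluorine in the fluoro member, chlorine in the chloro member. On the left-hand side each reaction has one molecule, a five-membered ring with two neighbouring carbonyl groups. The ring runs from C7 through C4, N9, C1 and C3 back to C7, with O8 on C1, O2 on C3 and a double bond between C7 and C4. On the right-hand side stand two molecules: an open-chain ketene that holds C7, C4, N9, C3 and O2, and carbon monoxide, made up of C1 and O8. The bond changes are the same in both reactions. N9-C1 and C1-C3 break, and the ring is gone. N9-C4 rises to a double bond. C3-C7 rises to a double bond. C7-C4 drops to a single bond. C1-O8 rises to a triple bond. On either side the halogen sits on C4, itself an atom whose bonds change, with N9 and C7 as its neighbours; C1 and C3 lie further off.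

The four reaction energies are electronic energies, computed for the gas phase; the structures of reactants and products were optimised once, at B3LYP-D3(BJ)/def2-SVP, and both levels use them; lower means more negative or less positive, and a lower member is named only where the two differ by more than 1.0 kcal/mol; either member's reaction energy is a difference between the separate, relaxed molecules of the two sides: right-hand side less left-hand side. The fluoro member's reaction energy at B3LYP-D3(BJ)/def2-SVP amounts to 31.3 kcal/mol, the chloro member's to 32.0 kcal/mol: a difference of 0.7 kcal/mol, too close to call. At ωB97M-V/def2-TZVP the fluoro member shows a reaction energy of 21.6 kcal/mol, the chloro member one of 24.3 kcal/mol; the fluoro member's reaction energy is the lower of the two, by 2.7 kcal/mol. Subtracting the fluoro member's reaction energy from the chloro member's gives the energy of a formal exchange: the chloro member's reaction forwards, the fluoro member's backwards. Putting ωB97M-V/def2-TZVP in place of B3LYP-D3(BJ)/def2-SVP shifts the fluoro member's reaction energy by -9.7 kcal/mol and the chloro member's by -7.7 kcal/mol; with its sign, the difference is +0.7 kcal/mol before and +2.7 kcal/mol after the change, 2.0 kcal/mol apart. From 139 reactions of this class 202 pairs were formed and counted: the median shift of a reaction energy is 10.6 kcal/mol in size, the median change of a difference 0.4 kcal/mol; eight in ten differences change by 0.9 kcal/mol or less; ranking is possible at B3LYP-D3(BJ)/def2-SVP for 150 pairs: at ωB97M-V/def2-TZVP the ranking comes out the same in 135, opposite in none, too close to call in 15; this pair is one of the pairs counted for the class. Given a further pair from this class, take the difference at ωB97M-V/def2-TZVP to be its value at B3LYP-D3(BJ)/def2-SVP: within 0.9 kcal/mol of that value eight times out of ten; the ranking is kept in 135 of 150 ranked pairs; single reaction energies are shifted at least twice as much, 10.6 kcal/mol against 0.4 kcal/mol in the median; what is measured is the change of level, not the error of either level. The rule, applied to this pair, misses by 2.0 kcal/mol, outside the 0.9 kcal/mol allowed; no ranking can be given at B3LYP-D3(BJ)/def2-SVP; at ωB97M-V/def2-TZVP the fluoro member is the lower.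

How often such an estimate holds was counted on some computed cases of the class; for further cases it may hold less often.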